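Start with the two molecules as drawn. The azide `CC[N:2]=[N+:6]=[N-:8]` carries an ethyl group on N2, while N8 at the other end of the three-nitrogen chain bears no group at all. The alkyne `CC(=O)OC[C:4]#[C:9]C` has two different groups on its triple bond: a methyl group on C9 and an acetoxymethyl group on C4, where a methylene links the ester oxygen to C4.

Which end of the azide meets which end of the triple bond? Two ways of joining the molecules exist, and each makes two new bonds. Path 2 joins N2 to C4 and N8 to C9: `CC[N:2]=[N+:6]=[N-:8].CC(=O)OC[C:4]#[C:9]C>>CC[n:2]1[n:6][n:8][c:9](C)[c:4]1COC(C)=O`. In its product `CC[n:2]1[n:6][n:8][c:9](C)[c:4]1COC(C)=O` the ethyl group and the acetoxymethyl group stand on neighbouring ring atoms. Path 1 joins N2 to C9 and N8 to C4: `CC[N:2]=[N+:6]=[N-:8].CC(=O)OC[C:4]#[C:9]C>>CC[n:2]1[n:6][n:8][c:4](COC(C)=O)[c:9]1C`. In its product `CC[n:2]1[n:6][n:8][c:4](COC(C)=O)[c:9]1C` the ethyl group stands next to the methyl group, and the acetoxymethyl group sits on the carbon bonded to N8. Both products hold a five-membered ring of three nitrogens and two carbons.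

How far apart should the two barriers lie? The forecaster reasoned that the two paths would differ only in which end of the azide would meet which end of the triple bond. It thought that neither group on the alkyne would be conjugated with the triple bond, so it expected only a weak polarisation of the alkyne. The forecaster argued that a methylene would insulate the ester, and it judged that a methyl group would be not much smaller than an acetoxymethyl group at the bonding carbon. The forecaster expected only weak effects from these differences, and it expected that the two barriers would come out about the same. What follows is electronic energy at ωB97M-V/def2-TZVP on geometries from B3LYP-D3(BJ)/def2-SVP in the gas phase, with each barrier counted from the separated molecules, wherever nothing else is named. The blind forecast that the two barriers would come out about the same holds: the barrier in electronic energy above the separated molecules at ωB97M-V/def2-TZVP//B3LYP-D3(BJ)/def2-SVP in the gas phase on path 2, 18.5 kcal/mol, and that on path 1, 18.6 kcal/mol, are about the same.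

How wide is the gap between the two paths? The barrier in electronic energy above the separated molecules at ωB97M-V/def2-TZVP//B3LYP-D3(BJ)/def2-SVP in the gas phase of path 1 and that of path 2 lie 0.1 kcal/mol apart, which counts as about the same. Path 2 and path 1 lie too close to name a winner.

Next come the two transition states. Bond orders are Wiberg bond orders in the IAO basis, at B3LYP-D3(BJ)/def2-SVP. For path 2, the optimised structure has 2.19 Å for N2-C4 and 2.17 Å for N8-C9 at the transition state of path 2. In bond order, N2-C4 stands at 22% of its change in bond order, and N8-C9 stands at 22% of its change in bond order. At the transition state of path 2, N2-C4 and N8-C9 are about equally far along.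

Path 1 can be read in the same way. Its saddle point shows 2.20 Å for N2-C9 and 2.19 Å for N8-C4 at the transition state of path 1. In bond order, N2-C9 stands at 21% of its change in bond order, and N8-C4 stands at 21% of its change in bond order. N8-C4 and N2-C9 are about equally far along at the transition state of path 1.

Where does each saddle point stand along its path? The transition state is early in both paths.

The two products remain to be set side by side, each with its own arrangement of groups around the ring. Between them, the reaction energy in electronic energy between the separate, relaxed molecules of the two sides at ωB97M-V/def2-TZVP//B3LYP-D3(BJ)/def2-SVP in the gas phase on path 2, -76.8 kcal/mol, is higher than that on path 1, -78.3 kcal/mol. For one further pair of barriers, the barrier in electronic energy above the separated molecules at B3LYP-D3(BJ)/def2-SVP in the gas phase on path 2, 12.5 kcal/mol, and that on path 1, 13.2 kcal/mol, are about the same.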